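What does the path look like for `CN[CH:6]([CH:2]=O)[CH:1]=[CH2:7]>>CN/[CH:6]=[CH:1]/[CH2:7][CH:2]=O`?

Let us take that slowly, and begin with what the drawing itself shows. On the left, C6 carries the methylamino group through its nitrogen, the formyl group through its carbon C2, and the vinyl group through C1, which is double-bonded to the terminal methylene carbon C7. On the right, C2 is attached to C7, while the nitrogen still stands on C6. So the formyl group has moved from C6 to the methylene end of the vinyl group, and C1 stays bonded to both C6 and C7 on both sides. The carbon-oxygen double bond of the formyl group is drawn the same way on both sides, and so is the methyl group on nitrogen.

Now name the changes. C7-C2 forms and C2-C6 breaks. C6-C1 rises to a double bond, and C7-C1 drops to a single bond. So the double bond of the vinyl group has moved as well: it joined C1 and C7 on the left and joins C6 and C1 on the right.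

The calculated transition state holds the reacting atoms in a ring of four atoms. The path runs in one stage. What the drawing leaves open is how high the barrier is and where the transition state lies on the path.

Some bookkeeping for what comes: energies are given in electronic energy at B3LYP-D3(BJ)/def2-SVP in the gas phase, unless something else is named, and a barrier is counted from the minimum at the reactant end of the path. Throughout, the bond orders are of Wiberg's kind, in the IAO basis.

Now follow the path from the reactant end, and keep your eye on C7-C2 and C2-C6: 4% into the stretch of the path in which the bonds change, the electronic energy at B3LYP-D3(BJ)/def2-SVP in the gas phase stands at 14.5 kcal/mol above the minimum at the reactant end of the path; C7-C2 is 2.62 Å long (bond order 0.05), C2-C6 is 1.58 Å long (0.90).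

Where on the path does the transition state lie? The transition state comes at 58% of the stretch of the path in which the bonds change, and judged by how far the bond changes have come, the transition state is central.

How high is it? The calculation gives a barrier in electronic energy above the minimum at the reactant end of the path at B3LYP-D3(BJ)/def2-SVP in the gas phase that comes to 58.4 kcal/mol. Beside it stands a barrier in electronic energy above the minimum at the reactant end of the path at ωB97M-V/def2-TZVP//B3LYP-D3(BJ)/def2-SVP in the gas phase that comes to 62.5 kcal/mol.

Then look again at C7-C2 and C2-C6: 97% into the stretch of the path in which the bonds change, the electronic energy at B3LYP-D3(BJ)/def2-SVP in the gas phase stands at 10.0 kcal/mol above the minimum at the reactant end of the path; C7-C2 is 1.62 Å long (bond order 0.92), C2-C6 is 2.39 Å long (0.08).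

The point at 97% of that stretch is not the path's end: its energy stands 21.0 kcal/mol above the minimum at the product end of the path. The reaction comes out with a -11.0 kcal/mol reaction energy in electronic energy between the minima at the two ends of the path at B3LYP-D3(BJ)/def2-SVP in the gas phase.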